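How far can one get with this reaction from the structures alone?

Let us start with what the forecaster could see. It saw the drawn structures, the bonds that change, the level and the medium. It saw no number of the calculation.

As drawn, from left to right, this step is an allylboration of an aldehyde.

Here partner A is `CO[B:9]([CH2:6]/[CH:1]=[CH:8]/Cl)OC`, which bears C1, C6, C8 and B9, and partner B is `[O:5]=[CH:2]C(F)F`, which bears C2 and O5. Read the drawings first. In partner A, boron B9 carries two methoxy groups and sits on the methylene carbon C6, and the chlorine sits on C8 at the far end of the double bond. Partner B has a difluoromethyl group on its carbonyl carbon C2. Two bonds form, C8-C2 and B9-O5, and C6-B9 breaks. C8-C1 drops to a single bond, C1-C6 rises to a double bond, and O5-C2 drops to a single bond. The reacting atoms form a ring of six at the transition state, a chair.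

Now the reasoning from those drawings. The forecaster reasoned that the difluoromethyl group would make C2 a good acceptor and lower the barrier. It argued that the chlorine on C8 should reduce the nucleophilicity of that end and work against the reaction. It expected the two methoxy groups to dampen the Lewis acidity of B9, and it thought that this should keep the barrier up. The forecaster thought that bringing two molecules into one ordered ring should carry an entropy cost. From these opposing pulls the forecaster judged the height of the barrier.

For the geometry, the forecaster reasoned that the contact of O5 with B9 would organise the chair and that B9-O5 would be close to a normal covalent bond. It expected C6-B9 to be stretched yet unbroken and C8-C2 to be still long. The forecaster concluded that these would balance and that the transition state would sit midway between reactant and product.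

Now to the calculation. Energies are given in free energy (harmonic, 1 M) at ωB97M-V/def2-TZVP//B3LYP-D3(BJ)/def2-SVP in the gas phase, unless something else is named, and a barrier is counted from the separated molecules.

For the height of the climb, the calculation gives a barrier in free energy (harmonic, 1 M) above the separated molecules at ωB97M-V/def2-TZVP//B3LYP-D3(BJ)/def2-SVP in the gas phase that comes to 22.4 kcal/mol. The blind forecast of 23.0 kcal/mol for the barrier in free energy (harmonic, 1 M) above the separated molecules at ωB97M-V/def2-TZVP//B3LYP-D3(BJ)/def2-SVP in the gas phase was 0.6 kcal/mol too high, which counts as a hit.

The step as a whole has a reaction energy of -35.6 kcal/mol in free energy (harmonic, 1 M) between the separate, relaxed molecules of the two sides at ωB97M-V/def2-TZVP//B3LYP-D3(BJ)/def2-SVP in the gas phase.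

What does reaching the saddle point cost each partner? The electronic distortion energy of partner A at B3LYP-D3(BJ)/def2-SVP in the gas phase, 29.1 kcal/mol, is larger than that of partner B, 8.5 kcal/mol. The two partners in turn have an electronic interaction energy of -38.3 kcal/mol between the two distorted partners at the transition state at B3LYP-D3(BJ)/def2-SVP in the gas phase.

Next, the lengths. The bond to the carbonyl oxygen comes first: the optimised structure has B9-O5 measuring 1.63 Å at the transition state. The forecast of 1.62 Å for B9-O5 was 0.01 Å too short, which counts as a hit.

On the other side of boron, the computed path has C6-B9 measuring 1.60 Å at the reactant end of the path and C6-B9 measuring 1.72 Å at the transition state. The forecast of 1.76 Å for C6-B9 was 0.04 Å too long, which counts as a hit.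

The new carbon-carbon bond shows C8-C2 measuring 2.35 Å and C8-C2 measuring 1.55 Å at the product end of the path.

How far has each bond come? The charges are IAO charges and the bond orders are of Wiberg's kind, in the IAO basis, at B3LYP-D3(BJ)/def2-SVP. The bond order of B9-O5 at the transition state, 0.59, is larger than that of C8-C2, 0.26. Between the partners, partner B has given up 0.04 e of charge at the transition state, and partner A has taken up 0.04 e of charge at the transition state.

Now the progress of each bond. B9-O5 stands at 54% of its change in bond order at the transition state. For the other two, C8-C2 stands at 25% of its change in bond order, and C6-B9 stands at 25% of its change in bond order. On average the three forming and breaking bonds stand at 35% of their change in bond order.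

The blind forecast that the transition state would be central does not hold: this is an early transition state.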